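Here is your step for today, so look at it closely before anything else: `FC(F)(F)C[C:9](=[O:5])[CH2:6][SiH3:3]>>FC(F)(F)C[C:9]([O:5][SiH3:3])=[CH2:6]`. The forecaster thought of one concerted motion carrying silicon from C6 to O5 through a cycle of Si3, C6, C9 and O5. As drawn, from left to right, this step is a 1,3-shift of a silyl group from carbon to oxygen. Now read the two sides as drawn. Si3 is bonded to C6 on the left and to O5 on the right, so Si3-C6 breaks and Si3-O5 forms, while C9-O5 drops to a single bond and C6-C9 rises to a double bond. Three hydrogens stay on silicon, and a trifluoromethyl group is bonded to the carbon next to C9.

What should such a step cost? The forecaster expected the cost to come mostly from the cyclic transition structure. It reasoned that oxygen would have to attack silicon from the side while Si3-C6 stretched. A silicon with three hydrogens should be small and unhindered, and that should ease the move toward five-coordination. The forecaster expected the trifluoromethyl group to draw electron density away from O5 and to leave it a slightly poorer nucleophile toward silicon. It concluded that the barrier should lie a little above that of a simple alkyl ketone.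

And the two bonds at the top of the climb? The forecaster pictured Si3-C6 stretched well past a normal bond yet still some way from broken. The forecaster expected Si3-O5 to be substantially developed already.

How would the transition state look as a whole? The forecaster reasoned that a downhill step should not have a late transition state. It argued that the cyclic geometry would force both partial bonds to a similar extent, so it judged the transition state central.

You now have the reasoning on the board, so let us open the calculation. What follows is enthalpy at B3LYP-D3(BJ)/def2-TZVP on geometries from B3LYP-D3(BJ)/def2-SVP in the gas phase wherever nothing else is named, with each barrier counted from the reactant at its lowest located minimum. How high is the climb? The calculation gives a barrier of 28.4 kcal/mol in enthalpy above the reactant at its lowest located minimum at B3LYP-D3(BJ)/def2-TZVP//B3LYP-D3(BJ)/def2-SVP in the gas phase. The blind forecast of 32.0 kcal/mol for the barrier in enthalpy above the reactant at its lowest located minimum at B3LYP-D3(BJ)/def2-TZVP//B3LYP-D3(BJ)/def2-SVP in the gas phase lies 3.6 kcal/mol over the calculated value. And where does the whole step end? For the two sides you get a reaction energy of -10.1 kcal/mol in enthalpy between the separate, relaxed molecules of the two sides at B3LYP-D3(BJ)/def2-TZVP//B3LYP-D3(BJ)/def2-SVP in the gas phase.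

Now turn from energies to the structure at the top. Charges are IAO charges and bond orders are Wiberg bond orders in the IAO basis, at B3LYP-D3(BJ)/def2-SVP. How far have the bonds come by then? The saddle point shows an Si3-O5 bond order of 0.44 at the transition state beside an Si3-C6 bond order of 0.41. Si3-O5 has covered 55% of the way to its product bond order, and Si3-C6 has covered 55% of the way to its product bond order. The blind forecast that the transition state would be central holds: the saddle point is central. Si3-C6 and Si3-O5 are about equally far along at the transition state, and the path runs in one stage.

What carries the atoms across the top? The optimised saddle point has a single imaginary frequency of 496i cm-1. Of the stretching of the two forming and breaking bonds in the imaginary mode, Si3-C6 makes up 66%. What of the carbon and oxygen framework at that same point? There you find a C6-C9 bond order of 1.38 at the transition state and a C9-O5 bond order of 1.38.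

Next, the charges, which you should always read in pairs. Take the migrating silicon and set a charge of 0.64 e on Si3 at the reactant end of the path beside a charge of 0.76 e on Si3 at the transition state. For the carbon it is leaving, set a charge of -0.58 e on C6 at the reactant end of the path beside a charge of -0.52 e on C6 at the transition state.

That leaves the lengths you have been waiting for. Begin with the silicon-carbon bond, where you read Si3-C6 at 1.90 Å at the reactant end of the path and Si3-C6 at 2.26 Å at the transition state. The forecast of 2.20 Å for Si3-C6 is 0.06 Å shorter than the calculated value and counts as a hit. Then take the silicon-oxygen bond, where you read Si3-O5 at 1.69 Å at the product end of the path and Si3-O5 at 1.94 Å at the transition state. The forecast of 2.05 Å for Si3-O5 is 0.11 Å longer than the calculated value and counts as a hit.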